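Which bonds have to be made and which broken to get from one side to the other of `C[c:4]1[n:10][cH:2][cH:3][n:9][n:6]1.CS/[CH:7]=[CH:8]/C>>CS[C@@H:7]1[C@@H:3]2[CH:2]=[N:10][C@@:4](C)([N:6]=[N:9]2)[C@H:8]1C`?

As drawn, from left to right, this step is a Diels-Alder reaction of an azine with an alkene.

Two bonds form, C4-C8 and C3-C7. None breaks outright: the other seven changes are changes of bond order.

What are the two molecules? The azine `C[c:4]1[n:10][cH:2][cH:3][n:9][n:6]1` is a six-membered ring of three nitrogens, N6, N9 and N10, and three carbons, C2, C3 and C4. N6 and N9 are neighbours, and N10 stands between C4 and C2. C4 bears a methyl group, while C2 and C3 bear one hydrogen each. The alkene `C/[CH:8]=[CH:7]/SC` is an open chain: C7 bears a methylthio group and one hydrogen, C8 a methyl group and one hydrogen, and the two groups stand trans across C7-C8.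

Which atoms are joined? In the azine, C3 and C4 are linked through N9 and N6 on one path and through C2 and N10 on the other. C4, with its methyl group, bonds to C8, which also bears a methyl group. C3 bonds to C7, the carbon with the sulfur.

What happens to the remaining bonds? Each of C4-N6, N9-C3, C4-N10 and C2-C3 drops to a single bond. C8-C7 drops to a single bond. N6-N9 rises to a double bond, and N10-C2 rises to a double bond.

What is new in the product? A two-carbon bridge, C7-C8, now spans C3 and C4, making the structure bicyclic. C3 keeps its hydrogen and C4 its methyl group, and each of these two atoms now bears three ring bonds besides.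

Both barriers are electronic energies in the gas phase, counted from the separated molecules, on geometries from B3LYP-D3(BJ)/def2-SVP. The barrier of this step: 18.9 kcal/mol at B3LYP-D3(BJ)/def2-SVP; 22.8 kcal/mol at ωB97M-V/def2-TZVP; the move, +3.9 kcal/mol. The 221 steps of its class computed alike show +4.2 kcal/mol in the median for that change, eight of ten between +3.2 kcal/mol and +6.0 kcal/mol: this step lies inside that span. The barrier at B3LYP-D3(BJ)/def2-SVP with the class's median added came within 1.8 kcal/mol of the barrier at ωB97M-V/def2-TZVP in eight of ten or more of these steps: allow for as much on a next step of the class. Tried on this step: 23.1 kcal/mol expected, 22.8 kcal/mol found at ωB97M-V/def2-TZVP: off by 0.3 kcal/mol, inside the allowance.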